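Which bonds have to be made and broken in `O=[C:7]=[C:3](C1CCC1)/[CH:6]=[CH:9]\[CH:5]=[CH2:2]>>O=[C:7]1[CH2:2][CH:5]=[CH:9][CH:6]=[C:3]1C1CCC1`, and how far does the barrier of this step depend on the kind of calculation? The step drawn here, read from left to right, is a six-electron ring closure of a dienylketene to a cyclohexa-2,4-dienone.

One bond has to be made, C7-C2, and no bond breaks outright; five others change their order along the chain that links these two atoms. The reactant is a ketene: C7 holds a double bond to the oxygen and a second double bond to C3. C3 bears two substituents, a cyclobutyl group and the dienyl chain, which starts at C6. Along that chain C6 is double-bonded to C9, C9 is single-bonded to C5, and C5 is double-bonded to C2. C6, C9 and C5 each carry one hydrogen, and C2 is a methylene end with two hydrogens. The C6-C9 double bond is drawn with C3 and C5 on the same side.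

The C7-C2 bond forms between the ketene carbon and that methylene end. C7-C3 drops to a single bond, C3-C6 rises to a double bond, C6-C9 drops to a single bond, C9-C5 rises to a double bond, and C5-C2 drops to a single bond. The double bond from C7 to the oxygen stands on both sides as drawn, and the cyclobutyl group stays on C3 with its four-membered ring untouched. The new C7-C2 bond closes a six-membered ring of carbon atoms, in which C7 is a ring ketone carbon, C2 is a ring methylene with its two hydrogens, and C3 bears the cyclobutyl group.

On geometries from B3LYP-D3(BJ)/def2-SVP throughout: electronic energies in the gas phase, with barriers from the reactant at its lowest located minimum. This step's barrier reads 10.0 kcal/mol at B3LYP-D3(BJ)/def2-SVP and 11.1 kcal/mol at B3LYP-D3(BJ)/def2-TZVP, a move by +1.1 kcal/mol. The class's own record, 66 steps computed alike: a median move of +1.3 kcal/mol, eight of ten from +0.9 kcal/mol to +1.7 kcal/mol: this step lies inside that span. The barrier at B3LYP-D3(BJ)/def2-SVP with the class's median added came within 0.4 kcal/mol of the barrier at B3LYP-D3(BJ)/def2-TZVP in eight of ten or more of these steps: allow for as much on a next step of the class. For this step too the sum came within the allowance: 11.3 kcal/mol, 0.2 kcal/mol from its barrier at B3LYP-D3(BJ)/def2-TZVP; taken as it is, the barrier at B3LYP-D3(BJ)/def2-SVP misses that at B3LYP-D3(BJ)/def2-TZVP by 1.1 kcal/mol; this step is one of the 66 steps counted.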